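Start with the groups on and next to the reacting atoms. In the reactant `C/[N+:2]([CH2-:6])=[CH:7]/C`, C6 is a methylene end with a formal negative charge. N2 carries a formal positive charge and a methyl group, and C7 carries one hydrogen and a methyl group. In the alkyne `C[C:9]#[C:8]CO`, C9 bears a methyl group and C8 bears the hydroxymethyl group. The reaction as drawn is `C/[N+:2]([CH2-:6])=[CH:7]/C.C[C:9]#[C:8]CO>>C[N:2]1[CH2:6][C:8](CO)=[C:9](C)[C@H:7]1C`.

What happens to these atoms? Two bonds form, C7-C9 and C6-C8. C7-N2 drops to a single bond, and the triple bond C9-C8 is drawn as a double bond in the product. At the transition state the reacting atoms form a ring of five atoms. All five members share this reaction, and C9 keeps its methyl group in each of them.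

What differs between the members? Only the group on C8 changes, and it sits directly on a reacting atom, the one that C6 attacks. Three members attach a carbon to C8. That carbon bears a hydroxyl group in the hydroxymethyl member, three fluorines in the trifluoromethyl member `CC#CC(F)(F)F` and a methyl group in the ethyl member `CC#CCC`. The other two attach a heteroatom: oxygen in the methoxy member `CC#COC` and sulfur in the methylthio member `CC#CSC`.

What should this change do to the barrier? The forecaster reasoned that the barrier would depend mainly on how low the alkyne could bring its empty orbital. It expected that the trifluoromethyl group would bring that orbital lowest and give the lowest barrier. The forecaster argued that the methylthio member would come next because sulfur could accept charge. The forecaster judged that the hydroxymethyl group would act much like an alkyl group with a mild inductive pull and would sit slightly below ethyl. Ethyl would offer nothing to bring the orbital down. The methoxy member should have the highest barrier because donation from the oxygen would raise the empty orbital.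

For the energies from here on, unless the sentence names something else, read every energy as electronic energy at ωB97M-V/def2-TZVP on geometries from B3LYP-D3(BJ)/def2-SVP in the gas phase and every barrier as measured from the separated molecules. Now the barriers. The blind forecast that the barriers would rise in the order the trifluoromethyl member, the methylthio member, the hydroxymethyl member, the ethyl member and the methoxy member does not hold: in rising order of the barrier in electronic energy above the separated molecules at ωB97M-V/def2-TZVP//B3LYP-D3(BJ)/def2-SVP in the gas phase: the trifluoromethyl member, -3.1 kcal/mol; the methylthio member, 0.2 kcal/mol; the hydroxymethyl member, 2.0 kcal/mol, and the methoxy member, 2.6 kcal/mol, about the same; the ethyl member, 4.9 kcal/mol. Across the series the calculation finds a range of 8.0 kcal/mol between the lowest and the highest value of the barrier in electronic energy above the separated molecules at ωB97M-V/def2-TZVP//B3LYP-D3(BJ)/def2-SVP in the gas phase in the series.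

Next comes the energy of the whole reaction. In rising order of the reaction energy in electronic energy between the separate, relaxed molecules of the two sides at ωB97M-V/def2-TZVP//B3LYP-D3(BJ)/def2-SVP in the gas phase: the methoxy member, -92.4 kcal/mol; the trifluoromethyl member, -89.6 kcal/mol; the methylthio member, -85.4 kcal/mol, and the hydroxymethyl member, -85.1 kcal/mol, about the same; the ethyl member, -83.0 kcal/mol. Does the reaction energy go along with the barrier here?

Among the five members, in six of the eight pairs that differ in both, the lower barrier in electronic energy above the separated molecules at ωB97M-V/def2-TZVP//B3LYP-D3(BJ)/def2-SVP in the gas phase goes with the lower reaction energy between the separate, relaxed molecules of the two sides, in the other two with the higher; in one further pair the barrier differs though the reaction energy does not.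

Now the transition state itself. On the bond orders, the bond orders are of Wiberg's kind, in the IAO basis, at B3LYP-D3(BJ)/def2-SVP. The transition state is early in all five members. For the bond C7-C9, in rising order of the share of its change in bond order that C7-C9 has made at the transition state: the methoxy member, 15%, and the trifluoromethyl member, 15%, about the same; the ethyl member, 21%, and the hydroxymethyl member, 21%, and the methylthio member, 21%, about the same. Does the share of its change made by C7-C9 go along with the barrier?

Among the five members, in four of the five pairs that differ in both, the lower barrier in electronic energy above the separated molecules at ωB97M-V/def2-TZVP//B3LYP-D3(BJ)/def2-SVP in the gas phase goes with the smaller share of its change in bond order that C7-C9 has made at the transition state, in the other one with the larger; in four further pairs the barrier differs though that share does not.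

Now the other forming bond, C6-C8. C6-C8 stands at 21% of its change in bond order at the transition state of the hydroxymethyl member, and C6-C8 stands at 21% of its change in bond order at the transition state of the methoxy member. C6-C8 stands at 15% of its change in bond order at the transition state of the trifluoromethyl member, C6-C8 stands at 18% of its change in bond order at the transition state of the methylthio member, and C6-C8 stands at 22% of its change in bond order at the transition state of the ethyl member.

How evenly do the two forming bonds change? The calculation finds a synchronicity of 1.00 at the transition state of the hydroxymethyl member and a synchronicity of 1.00 at the transition state of the trifluoromethyl member. Beside these stand a synchronicity of 0.97 at the transition state of the ethyl member, a synchronicity of 0.92 at the transition state of the methylthio member and a synchronicity of 0.84 at the transition state of the methoxy member. C6-C8 and C7-C9 are about equally far along at the transition state of the trifluoromethyl member, and C7-C9 and C6-C8 are about equally far along at the transition state of the hydroxymethyl member. C7-C9 and C6-C8 are about equally far along at the transition state of the methylthio member, and C6-C8 and C7-C9 are about equally far along at the transition state of the ethyl member.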